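`c1c(C2CC2)[cH:9][cH:6][cH:2][c:11]1[O:3][CH2:8][CH:5]=[CH2:1]`

A: On the benzene ring of the reactant, C11 bears O3, and O3 carries the allyl chain through its methylene carbon C8. C8 is joined to C5, and C5 is joined to the terminal carbon C1 by a double bond.

B: And what stands next to C11 in the ring?

A: On one side stands C2, which bears a hydrogen; on the other stands an unlabelled ring carbon with a hydrogen. The cyclopropyl group sits on the ring carbon para to C2. The step as drawn is `c1c(C2CC2)[cH:9][cH:6][cH:2][c:11]1[O:3][CH2:8][CH:5]=[CH2:1]>>C1=C(C2CC2)[CH:9]=[CH:6][C@H:2]([CH2:1][CH:5]=[CH2:8])[C:11]1=[O:3]`.

B: Which bonds must change from left to right?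

A: The terminal carbon C1 ends up on C2, so C2-C1 forms. The oxygen loses the chain, so O3-C8 breaks. One bond forms and one breaks.

B: The chain stays in one piece, then, but it is now held at its other end. Where is its double bond?

A: It has shifted along the three carbons: C8-C5 rises to a double bond, and C5-C1 drops to a single bond.

B: And the ring?

A: C11-O3 rises to a double bond, which gives a ring ketone. C2 keeps its hydrogen and now bears the allyl chain as well. C2-C11 drops to a single bond, and so does C2-C6, while C6-C9 rises to a double bond.

B: Does the cyclopropyl group carry a bond that changes?

A: None of its bonds changes. As drawn, the product has a double bond between the carbon bearing that group and the unlabelled ring carbon next to C11.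

B: What shape do the reacting atoms take at the saddle point?

A: There C2, C11, O3, C8, C5 and C1 form a ring of six atoms, a boat, and C2-C6 and C6-C9 lie outside it.

B: Energies are electronic, at B3LYP-D3(BJ)/def2-SVP; the barrier is counted from the minimum at the reactant end of the path; each number in a solvent rests on single points at the gas-phase geometries and is set against the gas phase; 0.5 kcal/mol or less counts as about the same.

A: For this step the calculation finds a barrier of 37.3 kcal/mol in the gas phase.

B: With the conductor-like model, acetonitrile lowers the barrier by 2.1 kcal/mol; toluene lowers it by 1.1 kcal/mol.

A: With SMD, acetonitrile lowers the barrier by 1.4 kcal/mol; toluene lowers it by 0.8 kcal/mol.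

B: Between the conductor-like model and SMD the barrier differs most for acetonitrile: by 0.7 kcal/mol, SMD's being the higher.

A: Charges are IAO charges.

B: The labelled atoms as drawn are the allyl carbons C1, C5 and C8, the oxygen O3 and the ring carbons C11, C2, C6 and C9; at them C2-C1 forms, O3-C8 breaks, C11-O3, C8-C5 and C6-C9 rise to double bonds, and C2-C11, C5-C1 and C2-C6 drop to single bonds.

A: The labelled atoms bear 0.22 e more charge, whatever its sign, at the transition state than at the reactant end of the path.

B: Of every 100 steps computed alike whose labelled atoms bear over 0.10 e more charge, signs aside, at the transition state, acetonitrile in the conductor-like model lowers the barrier in 64, leaves it about the same in 21 and raises it in 15: this step is one of the 64 with the lower barrier; in SMD acetonitrile lowers this step's barrier.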